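Read from left to right, `CO[CH2:3]/[CH:9]=[CH:8]\[CH:7]=[CH2:4]>>CO/[CH:3]=[CH:9]/[CH:8]=[CH:7]\[CH3:4]` places a methoxy group on C3, a saturated carbon that also bears H3, a second hydrogen and the chain atom C9. Next to C3 stands the double bond between C9 and C8, drawn cis, and beyond that the terminal double bond between C7 and C4, so the two double bonds form a conjugated diene that ends in the methylene carbon C4. The oxygen is joined to the chain at C3, one atom outside this diene. The cis double bond places C3 and C7 on the same side of it as drawn.

On the right of the arrow, C3 keeps the methoxy group and carries one hydrogen, and it is now a member of a double bond to C9, drawn trans. The second double bond lies between C8 and C7, drawn cis, and C4 has become a methyl group that carries the former H3. The oxygen now stands directly on the diene. Neither side bears a formal charge, neither side holds a ring, and the carbon chain stays in one piece.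

Which bonds must change? One hydrogen leaves one end of the five-carbon chain and arrives at the other end, and each of the two double bonds moves one position along the chain toward C3. This is a sigmatropic hydrogen shift, and a single saddle point connects the two drawn ends of the step. How high is it?

Energies are electronic, at B3LYP-D3(BJ)/def2-SVP; the barrier is counted from the minimum at the reactant end of the path; each number in a solvent rests on single points at the gas-phase geometries and is set against the gas phase; 0.5 kcal/mol or less counts as about the same. The calculation finds a barrier of 28.6 kcal/mol in the gas phase for this hydrogen shift. With the conductor-like model, acetonitrile leaves the barrier unchanged to the tenth of a kcal/mol; toluene leaves it unchanged to the tenth of a kcal/mol: both count as about the same as in the gas phase. The methoxy group stands on C3 on both sides of the arrow. With SMD, acetonitrile lowers the barrier by 0.5 kcal/mol; toluene lowers it by 0.3 kcal/mol: both count as about the same as in the gas phase. Which of the two continuum models is used, the conductor-like one or SMD, moves the barrier by no more than 0.5 kcal/mol for either solvent. H3 is the one atom of the step that changes its bonded partner, from C3 to C4. Charges are IAO charges. The named atoms are H3 and the five carbons of the chain, C3, C9, C8, C7 and C4, and at them H3-C3 breaks, H3-C4 forms, C3-C9 rises to a double bond, C8-C7 rises to a double bond, C9-C8 drops to a single bond and C7-C4 drops to a single bond. At the transition state the named atoms bear about as much charge, signs aside, as at the reactant end of the path. In every 100 steps computed alike whose named atoms bear about as much charge, signs aside, at the transition state, acetonitrile in the conductor-like model lowers the barrier in 51, raises it in 16 and leaves it about the same in 33: this step belongs to the 33 with about the same barrier; in SMD acetonitrile leaves this step's barrier about the same.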